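`O=c1o[cH:2][cH:5][cH:1][c:3]1Cl.[CH:6]#[CH:8]>>O=C1O[C@@H:2]2[CH:5]=[CH:1][C@@:3]1(Cl)[CH:6]=[CH:8]2`

`O=c1o[cH:2][cH:5][cH:1][c:3]1Cl.CS[C:6]#[CH:8]>>CS[C:6]1=[CH:8][C@@H:2]2OC(=O)[C@@:3]1(Cl)[CH:1]=[CH:5]2`

As drawn, from left to right, either reaction is a Diels-Alder reaction of a 2-pyrone with an alkyne.

In both members the same pyrone reacts. It is a six-membered ring of five carbons and one oxygen, with a carbonyl group on the carbon beside the ring oxygen. On the other side, the ring oxygen is bonded to C2, and the ring runs on through C5 and C1 to C3, which carries a chlorine atom and is bonded to the carbonyl carbon. As drawn, the pyrone has its double bonds at C3-C1 and C5-C2. The partner in each case is an alkyne, with C6 and C8 as its two triple-bonded carbons.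

Two bonds form, C3-C6 and C2-C8, and none breaks. C3-C1 and C5-C2 drop to a single bond, C1-C5 rises to a double bond, and the triple bond C6-C8 ends as a double bond.

The one group that is changed sits on C6, an atom that gains a bond. The hydrogen member has hydrogen there, and the methylthio member has a methylthio group, joined through its sulfur. C8 carries hydrogen in both.

Each product is a bridged lactone with C2 and C3 as bridgeheads. Three bridges link them: the ring oxygen with the carbonyl carbon, C5 with C1, and C8 with C6.

The geometries come from B3LYP-D3(BJ)/def2-SVP for both levels; all barriers here are electronic energies in the gas phase; a gap is called only where it is larger than 1.0 kcal/mol; the two barriers have the same kind of zero: the separated molecules.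

At B3LYP-D3(BJ)/def2-SVP the calculation gives 17.9 kcal/mol for the hydrogen member and 13.3 kcal/mol for the methylthio member: the methylthio member has the lower barrier, by 4.6 kcal/mol.

At ωB97M-V/def2-TZVP the barrier is 21.9 kcal/mol for the hydrogen member and 21.0 kcal/mol for the methylthio member; at 0.9 kcal/mol apart the two are too close to call.

With the change of level the hydrogen member's barrier moves by +4.0 kcal/mol and the methylthio member's by +7.7 kcal/mol; the methylthio member's barrier less the hydrogen member's makes a gap of -4.6 kcal/mol before the change and of -0.9 kcal/mol after, a move of 3.7 kcal/mol.

Over 533 counted pairs, made of 315 reactions of this class, the sizes of the moves have these medians: 4.6 kcal/mol for a barrier, 0.6 kcal/mol for a gap; for eight of ten gaps the move is 1.4 kcal/mol or less; counted over the 344 pairs whose gap is called at B3LYP-D3(BJ)/def2-SVP: the same order at ωB97M-V/def2-TZVP in 251, the other order in 14, too close to call in 79; this pair is one of those counted.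

Turning to a further pair of the class, take the gap at B3LYP-D3(BJ)/def2-SVP as the estimate of the gap at ωB97M-V/def2-TZVP, usually to within 1.4 kcal/mol; a single barrier is another matter: its median move, 4.6 kcal/mol, is at least twice the gap's, 0.6 kcal/mol; how true either level is lies outside these numbers.

This pair's gap moves by 3.7 kcal/mol, beyond the allowance of 1.4 kcal/mol; the methylthio member has the lower barrier at B3LYP-D3(BJ)/def2-SVP; at ωB97M-V/def2-TZVP the two are too close to call.

How often such an estimate holds was counted on some computed cases of the class; for further cases it may hold less often.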